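Every atom keeps its partners through this step, every ring stays whole, and the start and the end are drawn alike. These are the two shapes I have been comparing: `c1(ccccc1)Cn1[c:8](=O)[n:4]([c:5]2[n:3]c[nH]c2c1=O)-[c:2]1[c:1](F)ccc[cH:7]1`, molecule A, and `O=S1(C[C@@H](c2[c:11]([O:14]1)[n:15](-[c:10]1[c:16](ccc[cH:9]1)F)[n:13]c2C)c1cc(C)c(Br)cc1)=O`, molecule B. Each shows a biaryl-type turn through the plane. In both drawings a fluorophenyl group hangs from a ring nitrogen, with the fluorine on a carbon beside the axis and a hydrogen on the carbon across from it. Behind the structures and energies stands OrbMol v2, which is a neural network potential. The difference lies on the nitrogen side of the axis: in molecule A that nitrogen sits in a six-membered ring flanked by two carbons, and in molecule B it sits in a five-membered ring flanked by a carbon and a second nitrogen.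

Take molecule A first. Its six-membered ring is fused to a five-membered ring and carries a benzyl group on its other ring nitrogen. Of the four atoms beside the axis of molecule A, C5 belongs to a fused ring, C8 bears a carbonyl oxygen, C1 bears a fluorine and C7 bears a hydrogen. In the flat form of molecule A C5 lines up with C7, and C8 with C1. The twist about N4-C2 of molecule A goes from about 70° in the form it leaves to 9° at the transition state and to about 70° in the form it reaches. Where C5 of molecule A passes C7, the nearest approach is N3···H7 at 2.12 Å.

Now turn to molecule B. Its five-membered ring has a methyl group on the carbon bonded to N13, and it is fused to a six-membered ring in which O14 links C11 to a sulfur. A bromine-bearing methylphenyl group hangs from that ring, well away from the axis. Next to the axis of molecule B, C16 bears a fluorine, C9 bears a hydrogen, C11 belongs to a fused ring and N13 is bare. At the saddle point C11 of molecule B faces C9 and N13 faces C16. At the saddle point the angle between the two ring planes of molecule B comes to 1°; it is about 55° in the form it leaves and about 55° in the form it reaches. Where C11 of molecule B passes C9, the nearest approach is O14···H9 at 2.16 Å.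

The potential imitates ωB97M-V in def2-TZVPD. Now for the cost of each turn, read on one common scale. The scale is gas-phase electronic energy, from the starting minimum. The computation finds a climb of 20.8 kcal/mol to the saddle point for molecule A, set against a 5.1 kcal/mol barrier for molecule B. A single starting conformer stands behind each barrier. The end minus the start of molecule A is 0.1 kcal/mol, too little to call one the lower. The end minus the start of molecule B is 0.9 kcal/mol, too little to call one the lower. Each molecule has a single located transition state here, and more may exist. Now set the two turns side by side. The barrier of molecule A is 15.7 kcal/mol higher than that of molecule B. Keep both cores in view when you read that figure, with a carbonyl carbon at the axis in one drawing and a bare ring nitrogen in the other. These are different molecules, so a gap in barrier need not come from the axis alone.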